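The bonds at stake in `C[C@@H:4]1[CH:2]=[C:3](Cl)[CH2:1][S:5]1(=O)=O>>C/[CH:4]=[CH:2]/[C:3](Cl)=[CH2:1].O=[S:5]=O` are of two sorts. C4-S5 and C1-S5 have to break, and these are the two links that hold S5 to the carbon skeleton. Nothing new is joined between atoms that stand apart in the ring; the remaining changes lie within the carbon chain C4, C2, C3, C1, where C4-C2 rises to a double bond, C3-C1 rises to a double bond, and C2-C3 drops to a single bond.

As drawn, from left to right, this step is a cheletropic loss of sulfur dioxide from a 3-sulfolene to a diene.

The reactant `C[C@@H:4]1[CH:2]=[C:3](Cl)[CH2:1][S:5]1(=O)=O` is a five-membered ring, made up of one sulfur and four carbons. Read off the drawing, S5 is bonded to two oxygens, to C4 and to C1. C4 bears a methyl group and is a stereocentre as drawn, C3 bears the chlorine, and C1 is a methylene carbon. On the other side stand the diene `[CH2:1]=[C:3](Cl)/[CH:2]=[CH:4]/C`, with the methyl group still on C4 and the chlorine still on C3, and `O=[S:5]=O`, which keeps S5 and both of its oxygens.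

The drawing fixes which bonds change and leaves the course of that change open. Bond orders are Wiberg bond orders in the IAO basis. Where along the stretch of bond change does the transition state lie? How high does it stand? At what point does each of the two carbon-sulfur bonds reach the middle of its change? And how many stages does the path have?

For the energies that follow, barriers are counted from the minimum at the reactant end of the path; unless something else is named they are given in electronic energy, in the gas phase, at B3LYP-D3(BJ)/def2-SVP. The place to begin is the pair of distances from S5 to its two ring carbons: at 1% of the stretch of the path in which the bonds change the electronic energy at B3LYP-D3(BJ)/def2-SVP in the gas phase is 5.3 kcal/mol above the minimum at the reactant end of the path, with C4-S5 at 1.91 Å (bond order 0.67), C1-S5 at 1.86 Å (0.71).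

The next thing to look at is the saddle point itself, the top of the climb. The transition state comes at 54% of the stretch of the path in which the bonds change, and judged by how far the bond changes have come, the transition state is central. How high does that saddle point stand? The calculation gives a barrier in electronic energy above the minimum at the reactant end of the path at B3LYP-D3(BJ)/def2-SVP in the gas phase that comes to 19.2 kcal/mol. Beside it stands a barrier in electronic energy above the minimum at the reactant end of the path at ωB97M-V/def2-TZVP//B3LYP-D3(BJ)/def2-SVP in the gas phase that comes to 32.4 kcal/mol. As for the number of stages, the path has a single stage.

Attention now turns to the two carbon-sulfur bonds taken one at a time. C4-S5 reaches half of its change at 46% of the stretch of the path in which the bonds change, and C1-S5 reaches half of its change at 57% of that stretch.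

Past the transition state, the same pair of distances is again what to look at: at 74% of the stretch of the path in which the bonds change the electronic energy at B3LYP-D3(BJ)/def2-SVP in the gas phase is 15.0 kcal/mol above the minimum at the reactant end of the path, with C4-S5 at 2.64 Å (bond order 0.11), C1-S5 at 2.46 Å (0.19). At 74% of that stretch the path is not yet at its end: the energy there lies 13.2 kcal/mol above the minimum at the product end of the path. The step has a reaction energy in electronic energy between the minima at the two ends of the path at B3LYP-D3(BJ)/def2-SVP in the gas phase that comes to 1.8 kcal/mol. B3LYP-D3(BJ)/def2-SVP puts this step's reaction energy too low: on the same geometries ωB97M-V/def2-TZVP gives +13.6 kcal/mol.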